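`C=[C:6](C)[O:7][C:2](=O)[NH2:5]`

You want the bonds that have to be made and broken among C2, N5, C6 and O7: read them off the drawing, `C=[C:6](C)[O:7][C:2](=O)[NH2:5]>>C=[C:6](C)[NH2:5].O=[C:2]=[O:7]`. The bonds that change in this step: a carbon-nitrogen bond forms, a carbon-nitrogen bond breaks, a carbon-oxygen bond breaks and a carbon-oxygen single bond becomes a double bond; the members of its class, steps that start from one molecule, drawn from two public data sets and recomputed here, share this pattern. Membership goes by the changing bonds and by which of them share an atom, not by what else the molecule bears; the largest member has 10 non-hydrogen atoms. Now let us put labels on those changes. C6-N5 forms, C6-O7 and C2-N5 break, and C2-O7 rises to a double bond. What is the starting molecule? It is isopropenyl carbamate, one neutral molecule with no ring and no formal charge on any atom. What sits on C6? You find a methyl group and a double bond to a terminal methylene carbon, beside the single bond to O7. O7 is the bridge between C6 and C2. And C2? It carries a double bond to the carbonyl oxygen, the single bond to O7 and the amino group through N5. Trace the chain from C6 to N5 and you pass through O7 and C2, three bonds in all. Each of these four atoms stands in exactly two of the changing bonds. At the saddle point the reacting atoms form a ring of four atoms. What comes out? You get two molecules. One is an enamine, with the amino group on C6 in the place of O7. The other is carbon dioxide, with C2 bound to its two oxygens alone. Counted from the minimum at the reactant end of the path: electronic energies, gas phase, geometries from B3LYP-D3(BJ)/def2-SVP throughout. At B3LYP/def2-SVP this step's barrier is 60.3 kcal/mol, at B3LYP-D3(BJ)/def2-SVP 59.8 kcal/mol: a move by -0.5 kcal/mol. For that change the class's median is -0.9 kcal/mol over 128 steps computed alike; eight of ten lie between -2.0 kcal/mol and -0.4 kcal/mol; this step lies inside that span. A median move of -0.9 kcal/mol is less than the scatter around it: the allowance counts for more than the median; the barrier at B3LYP-D3(BJ)/def2-SVP of a next step computed alike is estimated by its barrier at B3LYP/def2-SVP with the class's median added, give or take 1.1 kcal/mol: eight of ten or more of the counted steps lay inside. Left as it stands, this step's 60.3 kcal/mol at B3LYP/def2-SVP lies 0.5 kcal/mol from its barrier at B3LYP-D3(BJ)/def2-SVP; the sum with the median, 59.4 kcal/mol, is 0.4 kcal/mol off, within the allowance. The 128 steps counted include this step.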